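For the step `CC(C)[BH-:9](C(C)C)[N+:5](C)=[CH2:1]>>CC(C)[B:9](C(C)C)[N:5](C)[CH3:1]`, which bonds have to change, and what barrier do two kinds of calculation give it?

H9-C1 has to be made and B9-H9 has to be broken. The step drawn here, read from left to right, is a hydride shift from boron to carbon in the Lewis adduct of a borane and an imine. The step starts from the Lewis adduct of the borane and the imine, and the B-N bond stays; the saddle point and the path are computed here for that adduct alone, in the gas phase. In the reactant, B9 is a four-bonded boron with a formal negative charge, and it carries two isopropyl groups, the hydrogen H9 and the nitrogen N5. N5 has a formal positive charge, bears a methyl group and is joined by a double bond to C1, a methylene end. B9 and C1 both stand on N5, so H9 passes between two atoms that share one neighbour. C1-N5 drops to a single bond. What is new in the product is the H9-C1 bond, and the formal charges are gone: C1 is now a methyl group, N5 bears two methyl groups, and B9 is a three-bonded boron bearing two isopropyl groups and N5.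

Counted from the reactant at its lowest located minimum: electronic energies, gas phase, geometries from B3LYP-D3(BJ)/def2-SVP throughout. From B3LYP-D3(BJ)/def2-SVP to ωB97M-V/def2-TZVP this step's barrier goes from 28.8 kcal/mol to 28.2 kcal/mol: by -0.6 kcal/mol. Among the 108 steps of its class computed alike the median move is -0.6 kcal/mol; between -1.8 kcal/mol and +0.3 kcal/mol lie eight of ten: this step lies inside that span. The allowance is larger than the size of the class's median move, -0.6 kcal/mol, and carries more weight; for a next step computed alike expect the barrier at ωB97M-V/def2-TZVP within 1.2 kcal/mol of its barrier at B3LYP-D3(BJ)/def2-SVP plus the class's median: no fewer than eight of ten counted steps lay within the allowance. With nothing added this step's barriers at B3LYP-D3(BJ)/def2-SVP and at ωB97M-V/def2-TZVP lie 0.6 kcal/mol apart; adding the median gives 28.2 kcal/mol and leaves 0.0 kcal/mol: within the allowance. The 108 steps counted include this step.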